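`C[CH:1](C)[C:8](N)(O)[CH:5]=O`

The bonds to be made and broken are those among the named atoms C1, H1, C5 and C8 of `C[CH:1](C)[C:8](N)(O)[CH:5]=O>>C[C:1](C)=[C:8](N)O.O=[CH2:5]`. This step is classed by the bonds that change in it: a carbon-hydrogen bond forms, a carbon-carbon bond breaks, a carbon-hydrogen bond breaks and a carbon-carbon single bond becomes a double bond; the other members are steps that start from one molecule, taken from two public data sets and computed anew, that share this pattern. The sorting looks at the changing bonds and at which of them share an atom, at nothing beyond in the molecule; the members hold up to 10 non-hydrogen atoms. The reactant is an open chain with no formal charge drawn. C8 bears no hydrogen: its four substituents are an amino group, a hydroxyl group, the formyl carbon C5 and the carbon C1. C1 carries two methyl groups and the hydrogen H1, and those two methyl groups are the only carbons beyond the reacting atoms. C5 carries a hydrogen of its own and a double bond to oxygen. H1 passes from C1 to C5: C1-H1 breaks and C5-H1 forms. C8-C5 breaks in the same step, and the formyl carbon departs from the chain with H1 on it. C8-C1 rises to a double bond. At the saddle point the reacting atoms C1, H1, C5 and C8 form a ring of four atoms. One molecule gives two. One product is formaldehyde, `[CH2:5]=O`, in which C5 now bears two hydrogens. The other is `C[C:1](C)=[C:8](N)O`, whose new double bond joins C1, with its two methyl groups, to C8, with its amino and hydroxyl groups. The geometries come from B3LYP-D3(BJ)/def2-SVP; the barriers, electronic energies in the gas phase, count from the minimum at the reactant end of the path. This step's barrier reads 59.4 kcal/mol at B3LYP-D3(BJ)/def2-SVP and 63.4 kcal/mol at ωB97M-V/def2-TZVP, a move by +4.0 kcal/mol. Eight of ten of the 309 steps of its class computed alike show a move between +0.1 kcal/mol and +5.4 kcal/mol, with a median of +2.7 kcal/mol: this step lies inside that span. What carries over to a next step computed alike is the barrier at B3LYP-D3(BJ)/def2-SVP plus the class's median, with an allowance of 2.7 kcal/mol, as an estimate of the barrier at ωB97M-V/def2-TZVP: in the class itself that held for eight of ten or more of the steps. With nothing added this step's barriers at B3LYP-D3(BJ)/def2-SVP and at ωB97M-V/def2-TZVP lie 4.0 kcal/mol apart; the class's median added gives a sum of 62.1 kcal/mol, 1.3 kcal/mol away: within the allowance. This step is one of the 309 steps counted.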